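Let us look at what sits on the reacting atoms. In the substrate, `c1ccccc1/[CH:2]=[CH:4]/S(=O)(=O)N1CCN(CC1)C`, the alkene carbon C4 carries the sulfonyl group with its piperazine ring, and the alkene carbon C2 carries the phenyl ring. The furan, `[cH:9]1[cH:5][cH:3]o[cH:6]1`, has only hydrogens on its four ring carbons, and C3 and C6 are the two next to the ring oxygen. Now we draw the product, `c1cc([C@H:2]2[C@H:3]3[CH:5]=[CH:9][C@@H:6]([C@@H:4]2S(N2CCN(CC2)C)(=O)=O)O3)ccc1`. There we find C2 bonded to C3, C4 bonded to C6, and the oxygen bridging C3 and C6. So two bonds form, C2-C3 and C4-C6. On the board, C4-C2 becomes single and C5-C9 becomes double.

The drawing shows a Diels-Alder reaction.

What might we have said from the drawing? The forecaster reasoned that the furan would be a poor partner because reaction would sacrifice the stabilisation of its ring. It argued that the sulfonyl group would activate the alkene only moderately. The forecaster expected the phenyl group on C2 to give up its conjugation with the alkene. The forecaster judged the barrier from these costs.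

For the new bonds, the forecaster reasoned that electrons would flow from the furan to the alkene. The forecaster judged C2 to be the electrophilic site, since attack there would place negative charge beside the sulfonyl group on C4. That should make C2-C3 the more advanced bond. The phenyl group on C2 could offset this by stabilising charge there. The forecaster expected C4-C6 to be the longer of the two forming bonds. Behind energies and structures stands a neural network potential named OrbMol v2. The potential mimics ωB97M-V with def2-TZVPD. Energies and geometries both carry a correction from a small network taught on related steps at the potential's target DFT level.

Now we turn to the saddle point. Its optimised structure has 2.12 Å for C2-C3 and 2.11 Å for C4-C6 at the saddle point. The forecast of 2.12 Å for C2-C3 came out right to the printed digit. For the other new bond, the forecast of 2.32 Å for C4-C6 proved 0.21 Å too long. For scale, the calculation places C2-C3 at 1.57 Å at the path's end, with C4-C6 of length 1.56 Å at the end of the path.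

Next we want a measure of each bond: GFN2-xTB gave charges and Wiberg bond orders. The new bonds show a bond order of 0.35 for C2-C3 in the transition state and a bond order of 0.37 for C4-C6. The alkene bond shows a bond order of 1.44 for C4-C2. Around the furan ring we read a bond order of 1.31 for C3-C5, a bond order of 1.55 for C5-C9 and a bond order of 1.30 for C9-C6.

How high is the climb? For the energies, the measure is gas-phase electronic energy, from the isolated molecules. The calculation gives this step a barrier of 19.3 kcal/mol. The blind guess of 21.0 kcal/mol for the barrier turned out 1.7 kcal/mol too high. On the balance of the two sides, we write down a -14.2 kcal/mol reaction energy, between the separate, relaxed molecules of both sides. The barrier is that of a single initial conformer. The sulfonyl group on the alkene lies away from the diene (exo), and the other approach is not told here.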